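The question: what is the barrier of the step `COc1cccc(/[CH:8]=[N+:6](/C)[O-:1])c1.FC(F)[C:3]#[CH:9]>>COc1cccc([C@@H:8]2[N:6](C)[O:1][CH:9]=[C:3]2C(F)F)c1`, and how does its number depend on the kind of energy and on the point from which it is counted? On the left, C8 carries a hydrogen and a phenyl ring with a methoxy group in the meta position. C8 is doubly bonded to N6, which carries a methyl group and a formal positive charge. O1 sits on N6 and carries a formal negative charge. In the second molecule, C3 bears the difluoromethyl group and C9 bears a hydrogen, and the two atoms are joined by a triple bond. Two bonds must form, C8-C3 and O1-C9, while C8-N6 drops to a single bond and C3-C9 drops to a double bond. The drawn product is a ring of five atoms, made of C8, N6, O1, C9 and C3.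

The step drawn here, read from left to right, is a 1,3-dipolar cycloaddition of a nitrone to an alkyne.

From the structures one would expect the difluoromethyl group to lower the unoccupied orbital of the alkyne and to speed the reaction. The forecaster reasoned that the aryl group would add conjugation to the nitrone and raise the barrier slightly. The forecaster expected a strongly exothermic step, with new single bonds replacing pi bonds. The forecaster reasoned that the alkyne pi bond would be relatively weak. The forecaster thought that lost conjugation of the nitrone would trim the gain a little.

For all that comes next, the level is ωB97M-V/def2-TZVP//B3LYP-D3(BJ)/def2-SVP in the gas phase, the energies are given in electronic energy and a barrier is counted from the separated molecules, unless something else is named. The calculation gives a barrier of 11.1 kcal/mol at ωB97M-V/def2-TZVP//B3LYP-D3(BJ)/def2-SVP in the gas phase, in electronic energy, above the separated molecules. On the height of this saddle point, the blind forecast of 17.0 kcal/mol for the barrier in electronic energy above the separated molecules at ωB97M-V/def2-TZVP//B3LYP-D3(BJ)/def2-SVP in the gas phase was 5.9 kcal/mol too high.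

Now the kinds of energy, one after the other. Zero-point energy is the vibrational energy that a molecule keeps even in its lowest vibrational state. With this term included, the climb comes to a barrier of 12.0 kcal/mol at ωB97M-V/def2-TZVP//B3LYP-D3(BJ)/def2-SVP in the gas phase, in electronic energy with zero-point energy, above the separated molecules. Enthalpy brings a barrier of 11.6 kcal/mol at ωB97M-V/def2-TZVP//B3LYP-D3(BJ)/def2-SVP in the gas phase, in enthalpy, above the separated molecules. Free energy is the next kind, and it brings a barrier of 24.6 kcal/mol at ωB97M-V/def2-TZVP//B3LYP-D3(BJ)/def2-SVP in the gas phase, in free energy (harmonic, 1 atm), above the separated molecules. A separate treatment of the low modes yields a barrier of 25.8 kcal/mol at ωB97M-V/def2-TZVP//B3LYP-D3(BJ)/def2-SVP in the gas phase, in free energy (low modes after Grimme, 1 atm), above the separated molecules. Changing the standard state yields a barrier of 22.7 kcal/mol at ωB97M-V/def2-TZVP//B3LYP-D3(BJ)/def2-SVP in the gas phase, in free energy (harmonic, 1 M), above the separated molecules, and with the low modes treated apart a barrier of 23.9 kcal/mol at ωB97M-V/def2-TZVP//B3LYP-D3(BJ)/def2-SVP in the gas phase, in free energy (low modes after Grimme, 1 M), above the separated molecules.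

From where is the climb counted? The two partners can also meet in a complex, and the same saddle point then stands at a barrier of 17.4 kcal/mol at ωB97M-V/def2-TZVP//B3LYP-D3(BJ)/def2-SVP in the gas phase, in electronic energy, above the complex of the two partners. The matching free-energy figure is a barrier of 20.8 kcal/mol at ωB97M-V/def2-TZVP//B3LYP-D3(BJ)/def2-SVP in the gas phase, in free energy (harmonic, 1 atm), above the complex of the two partners. Counted from the complex of the two partners the barrier in electronic energy at B3LYP-D3(BJ)/def2-SVP in the gas phase is 8.4 kcal/mol higher than counted from the separated molecules. The depth of the complex is no sharp number here: in a double-zeta basis close partners borrow each other's basis functions, and that lowers both the complex and the transition state by a few kcal/mol against the separated molecules.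

Last comes the place where the step leads. The path ends with a reaction energy of -45.1 kcal/mol at ωB97M-V/def2-TZVP//B3LYP-D3(BJ)/def2-SVP in the gas phase, in electronic energy, between the minima at the two ends of the path. The free molecules show a reaction energy of -51.8 kcal/mol at ωB97M-V/def2-TZVP//B3LYP-D3(BJ)/def2-SVP in the gas phase, in electronic energy, between the separate, relaxed molecules of the two sides. The blind forecast of -45.0 kcal/mol for the reaction energy in electronic energy between the separate, relaxed molecules of the two sides at ωB97M-V/def2-TZVP//B3LYP-D3(BJ)/def2-SVP in the gas phase was 6.8 kcal/mol too high.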